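`CO[C:1]1=[N:7][C@H:2](c2cccc(F)c2)[CH2:5]1`

A methoxy group sits on C1 and a fluorophenyl ring, its fluorine meta to the point of attachment, sits on C2 in `CO[C:1]1=[N:7][C@H:2](c2cccc(F)c2)[CH2:5]1>>CO[C:1](/[N:7]=[CH:2]/c1cccc(F)c1)=[CH2:5]`. The step drawn here, read from left to right, is a four-electron ring opening of a 1-azetine.

What does the ring of the reactant hold? It has four members, C1, N7, C2 and C5, and C5 closes back onto C1. C1 carries the methoxy oxygen and a double bond to N7, and its other ring neighbour is the methylene carbon C5. N7 bears no hydrogen and no substituent: its only neighbours are C1 and C2. C2 is the one stereocentre of the molecule, with a hydrogen, the aryl ring, N7 and C5 as its four substituents. C5 bears two hydrogens.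

Which bonds of that ring give way? C5-C2 breaks, and the ring opens. C1-N7 drops to a single bond. No atom or group enters or leaves, and no hydrogen passes from one atom to another: reactant and product are isomers.

What is new in the product, `[CH2:5]=[C:1](/[N:7]=[CH:2]/c1cccc(F)c1)OC`? C5-C1 rises to a double bond, which leaves C5 a methylene end on C1, with the methoxy group still on C1. N7-C2 rises to a double bond, which leaves C2 bearing its hydrogen and the aryl ring beyond N7, and the stereocentre is gone. That double bond is drawn with C1 and the aryl ring on opposite sides.

On geometries from B3LYP-D3(BJ)/def2-SVP throughout: electronic energies in the gas phase, with barriers from the reactant at its lowest located minimum. At B3LYP/def2-SVP this step's barrier is 28.9 kcal/mol, at B3LYP-D3(BJ)/def2-SVP 29.0 kcal/mol: a move by +0.1 kcal/mol. Among the 328 steps of its class computed alike the median move is -0.3 kcal/mol; between -1.3 kcal/mol and +0.3 kcal/mol lie eight of ten: this step lies inside that span. The class's median move, -0.3 kcal/mol, is small: what counts on a next step of this class computed alike is the allowance: the barrier at B3LYP/def2-SVP with the median added came within 1.0 kcal/mol of the barrier at B3LYP-D3(BJ)/def2-SVP in eight of ten or more of these steps. For this step too the sum came within the allowance: 28.6 kcal/mol, 0.4 kcal/mol from its barrier at B3LYP-D3(BJ)/def2-SVP.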